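For the step `C[Se@:2](=[O:3])[CH2:8][CH2:1]c1ccco1>>C[Se:2][OH:3].c1coc([CH:1]=[CH2:8])c1`, in which H1-O3 forms, H1-C1 breaks and C8-Se2 breaks, what happens between the named atoms, what barrier does the calculation give, and what is to be allowed for on a next step of its class? As drawn, from left to right, this step is a selenoxide syn elimination. The reactant `C[Se@:2](=[O:3])[CH2:8][CH2:1]c1ccco1` is built around the selenium atom Se2, which carries a methyl group, the oxygen O3 through a double bond, and the methylene carbon C8. Se2 is drawn as a stereocentre. C8 is joined to C1, a second methylene carbon, and C1 bears H1, one further hydrogen and a furan ring. The furan ring has five atoms, four carbons and one oxygen, and it is attached to C1 through the ring carbon next to the ring oxygen. None of its bonds stands among those that change. Along the chain of the reactant, O3 is linked through Se2, C8 and C1 to H1, and all of these atoms belong to one molecule. At the saddle point, Se2, O3, H1, C1 and C8 form a ring of five atoms. Two molecules leave the step. In `C[Se:2][OH:3]`, Se2-O3 drops to a single bond, Se2 bears the methyl group and O3, and O3 bears the former H1. In `c1coc([CH:1]=[CH2:8])c1`, C1-C8 rises to a double bond, C1 bears the furan ring and one hydrogen, and C8 is a methylene end. Geometries from B3LYP-D3(BJ)/def2-SVP; on them electronic energies in the gas phase, barriers from the reactant at its lowest located minimum. At B3LYP/def2-SVP this step's barrier is 15.4 kcal/mol, at B3LYP-D3(BJ)/def2-SVP 15.8 kcal/mol: a move by +0.4 kcal/mol. In its class, 62 steps computed alike, the same change comes to +0.7 kcal/mol in the median and to between +0.1 kcal/mol and +1.1 kcal/mol in eight of ten: this step lies inside that span. Add the class's median to a barrier at B3LYP/def2-SVP: in eight of ten or more of these steps the sum lay within 0.6 kcal/mol of the barrier at B3LYP-D3(BJ)/def2-SVP; on a next step of the class allow for as much. For this step too the sum came within the allowance: 16.1 kcal/mol, 0.3 kcal/mol from its barrier at B3LYP-D3(BJ)/def2-SVP; without the median added the miss is 0.4 kcal/mol; this step is one of the 62 steps counted. With the geometries unchanged, a better level, ωB97M-V/def2-TZVP, gives this step a barrier of 23.1 kcal/mol.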